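The question: which bonds change in `O=c1o[cH:3][cH:7][cH:6][cH:5]1.C[C:1](Cl)=[CH2:8]>>C[C@:1]1(Cl)[C@@H:5]2C(=O)O[C@@H:3]([CH:7]=[CH:6]2)[CH2:8]1`, and where does this step stand in its class?

The step drawn here, read from left to right, is a Diels-Alder reaction of a 2-pyrone with an alkene.

On the pyrone `O=c1[cH:5][cH:6][cH:7][cH:3]o1`, C5 bears one hydrogen and stands next to the carbonyl carbon of the ring ester, while C3 bears one hydrogen and stands next to the ring oxygen. Between them lie C6 and C7, each with one hydrogen. In the alkene `[CH2:8]=[C:1](C)Cl`, C1 carries a methyl group and a chlorine atom, and C8 is a methylene end. The pyrone is a six-membered ring of one oxygen atom and five carbon atoms. The product side shows the bridged lactone `C[C@@:1]1(Cl)[CH2:8][C@@H:3]2[CH:7]=[CH:6][C@H:5]1C(=O)O2`. Two bonds form: C5-C1 joins the carbon next to the carbonyl group to the carbon bearing chlorine, and C3-C8 joins the carbon next to the ring oxygen to the methylene end. C1-C8 drops to a single bond. C5-C6 and C7-C3 each drop to a single bond, and C6-C7 rises to a double bond. In the product, C5 and C3 are linked by three bridges of two atoms each: C6-C7, C1-C8 and the ester group. The drawn product has a defined configuration at C1, C3 and C5.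

One set of geometries, optimised at B3LYP-D3(BJ)/def2-SVP, serves both levels; a reaction energy is the difference between the separate, relaxed molecules of the two sides; all energies are electronic energies in the gas phase.

The reaction energy of this step is -25.3 kcal/mol at B3LYP-D3(BJ)/def2-SVP, -30.0 kcal/mol at ωB97M-V/def2-TZVP; that is a shift of -4.7 kcal/mol.

For this class (317 counted steps), the shift has its median at -5.2 kcal/mol; -6.4 kcal/mol to -4.2 kcal/mol holds eight of ten; this step, one of those counted, lies inside that span.

With a further step of this class in hand, its reaction energy at B3LYP-D3(BJ)/def2-SVP less 5.2 kcal/mol stands for the one at ωB97M-V/def2-TZVP, usually to within 1.2 kcal/mol, as far as that span reaches from the median; the margin tells how well the one level can stand in for the other in this class, not how accurate either is.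

For this step the rule yields -25.3 kcal/mol less 5.2 kcal/mol, that is -30.5 kcal/mol; at ωB97M-V/def2-TZVP the calculation gives -30.0 kcal/mol; the two values lie 0.5 kcal/mol apart, inside the margin.

How often such an estimate holds was counted on some computed cases of the class; for further cases it may hold less often.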